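`C[CH:2]=[C:4]=O.N#Cc1cccc([CH:6]=[O:5])c1`

New bonds needed: C2-C6 and C4-O5; double bonds to give up: C2-C4 and C6-O5; all four read straight off `C[CH:2]=[C:4]=O.N#Cc1cccc([CH:6]=[O:5])c1>>C[C@@H:2]1[C:4](=O)[O:5][C@H:6]1c1cccc(C#N)c1`. As drawn, from left to right, this step is a [2+2] cycloaddition of a ketene with a carbonyl compound to a beta-lactone. Now the pieces, for later me. The ketene is `C[CH:2]=[C:4]=O`. C4 is the central carbon of its cumulated chain, doubly bonded to C2 on one side and to its own oxygen on the other. C2 is the other end of the chain and carries a methyl group and one hydrogen. The carbonyl compound is `N#Cc1cccc([CH:6]=[O:5])c1`, an aromatic aldehyde. C6 is the aldehyde carbon, carrying one hydrogen and the benzene ring, and O5 is its carbonyl oxygen. A cyano group stands on that benzene ring, meta to C6, and it plays no part in the list of changing bonds. Neither molecule carries a formal charge as drawn, and no atom leaves: everything in the two molecules ends up in the one product.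

The pairing needs care, so write it out. The ketene carbon C2 bonds to the aldehyde carbon C6, while the ketene carbon C4 bonds to the aldehyde oxygen O5. C2-C4 drops to a single bond. C6-O5 drops to a single bond as well. The oxygen on C4 that is outside the new bonds stays doubly bonded to C4.

The product `C[C@@H:2]1[C:4](=O)[O:5][C@H:6]1c1cccc(C#N)c1` holds a new four-membered ring of C2, C4, O5 and C6, with a carbonyl group at C4. C2 and C6 each now bear four different groups, and the drawing gives both a defined configuration.

Geometries from B3LYP-D3(BJ)/def2-SVP; on them electronic energies in the gas phase, barriers from the separated molecules. -4.5 kcal/mol: by so much this step's barrier moves from B3LYP/def2-SVP, 20.9 kcal/mol, to B3LYP-D3(BJ)/def2-SVP, 16.4 kcal/mol. For that change the class's median is -5.8 kcal/mol over 357 steps computed alike; eight of ten lie between -7.6 kcal/mol and -4.4 kcal/mol; this step lies inside that span. In eight of ten or more of these steps the class's median, added to the barrier at B3LYP/def2-SVP, gave the barrier at B3LYP-D3(BJ)/def2-SVP to within 1.8 kcal/mol: on a next step of the class computed alike allow for that much. Tried on this step: 15.1 kcal/mol expected, 16.4 kcal/mol found at B3LYP-D3(BJ)/def2-SVP: off by 1.3 kcal/mol, inside the allowance.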